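Can you walk me through this step bond by bond: `COC(=O)CC[N+:1]([B-:6](F)(F)[CH2:7][CH:2]=[CH2:4])=[CH2:5]>>COC(=O)CC[N:1]([B:6](F)F)[CH2:5][CH2:4][CH:2]=[CH2:7]`?

Start with what has to be made and broken: C4-C5 forms and C7-B6 breaks. The drawing shows more. C2-C7 rises to a double bond, while C4-C2 and N1-C5 each drop to a single bond. The step drawn here, read from left to right, is a transfer of the allyl group from boron to the imine carbon within the adduct of an allylborane with an imine, over a ring of six, giving an aminoborane.

Now look at what sits on the reacting atoms. B6 carries two fluorine atoms, and N1 carries a chain ending in the ester group. C5 is a methylene end, and so is C4. As drawn, the reactant has a positive formal charge on N1 and a negative one on B6, and the product has neither.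

That leaves several questions open. How long are the two key bonds at the saddle point? Has either one come further than the other? Where does that point lie between the two ends? How high is the climb, and where does the step end?

Take the geometry. At the transition state the reacting atoms B6, N1, C5, C4, C2 and C7 form a ring of six, a boat, with C4-C5 at 2.13 Å and C7-B6 at 1.92 Å at the transition state. For scale, the breaking bond begins with a C7-B6 distance of 1.63 Å at the reactant end of the path, and the forming bond ends with a C4-C5 distance of 1.54 Å at the product end of the path.

To follow the progress of each bond, we need a definition: by bond order is meant the Wiberg bond order in the IAO basis, by charge the IAO charge, at B3LYP-D3(BJ)/def2-SVP. In these terms, C4-C5 has made 43% of its change in bond order at the transition state, and C7-B6 has made 41% of its change in bond order. Comparing the two, at the transition state, C4-C5 and C7-B6 are about equally far along.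

What about the bonds that shift along the allyl chain? The saddle point has a C2-C7 bond order of 1.37 at the transition state and a C4-C2 bond order of 1.46. Around nitrogen, the same structure has an N1-C5 bond order of 1.39 and a B6-N1 bond order of 0.90.

And its place on the path? The transition state is central, and along the path the bonds change in one stage.

Now for the energies: unless something else is named, an energy here is a free energy (harmonic, 1 atm) at ωB97X-D/def2-SVP on geometries from B3LYP-D3(BJ)/def2-SVP in the gas phase and a barrier is counted from the reactant at its lowest located minimum. How high is the climb? The calculation gives a barrier that comes to 16.1 kcal/mol above the reactant at its lowest located minimum, in free energy (harmonic, 1 atm) at ωB97X-D/def2-SVP//B3LYP-D3(BJ)/def2-SVP in the gas phase. Where does the step end? It ends with a reaction energy that comes to -23.6 kcal/mol between the reactant and the product, each at its lowest located minimum, in free energy (harmonic, 1 atm) at ωB97X-D/def2-SVP//B3LYP-D3(BJ)/def2-SVP in the gas phase.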